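Notes to self on the nitrile oxide plus enal cycloaddition. What the forecaster could see: the two drawn reactants, the drawn product, the list of bonds that change, the level of theory and the medium. What it could not see: any energy, any distance, any bond order from the calculation. To fix the names, partner A is `[O-:7][N+:4]#[C:6]c1ccc(F)cc1`, which bears N4, C6 and O7, and partner B is `[CH2:5]=[C:9](C)C=O`, which bears C5 and C9. The whole labelled reaction is `Fc1ccc([C:6]#[N+:4][O-:7])cc1.C[C:9](C=O)=[CH2:5]>>C[C@@:9]1(C=O)[C:6](c2ccc(F)cc2)=[N:4][O:7][CH2:5]1`.

Reading the drawings only. C6-C9 forms and O7-C5 forms, so a ring closes. The ring in the product holds five atoms: C9, C6, N4, O7 and C5. C9 carries a methyl group and the aldehyde group, and in the product it has four carbon neighbours. C5 is the methylene end of the alkene. The fluorine stands on the aryl ring opposite the carbon that bears C6.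

Now the forecast, retold briefly. The forecaster pictured a single transition state in which both new bonds are made. It reasoned that the filled orbital of the dipole would feed the empty orbital of the enal. The forecaster thought that this empty orbital would be concentrated on C5 and the filled one on O7, so that O7-C5 should be the more developed contact. It reasoned that C9 would become quaternary, and that the C6-C9 contact should therefore stay the longer of the two. For the barrier, the forecaster assumed that the aryl group would stabilise the dipole and that the fluorine would change little. It reasoned that the aldehyde should bring the barrier down, while the double substitution at C9 should push it up. The forecaster judged that the s-trans enal would keep its conjugation. On the look of the transition state, the forecaster argued that both new bonds would still be long while both partners should already have begun to bend, so that it expected a central position.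

On to the calculation, geometry first. The reacting atoms form a ring of five atoms at the saddle point, with the enal s-trans, and the path runs in one stage. The optimised saddle point has a C6-C9 distance of 2.27 Å at the transition state. For that contact, the forecast of 2.35 Å for C6-C9 came out 0.08 Å too long, which counts as a hit. The other new contact shows an O7-C5 distance of 2.08 Å. The forecast of 2.25 Å for O7-C5 came out 0.17 Å too long. For reference, the ring when closed has a C6-C9 distance of 1.54 Å at the product end of the path and an O7-C5 distance of 1.44 Å.

Next question: how far have the bonds come? A convention before that: bond orders are Wiberg bond orders in the IAO basis and charges are IAO charges, at B3LYP-D3(BJ)/def2-SVP. In bond-order terms, C6-C9 has covered 27% of the way to its product bond order at the transition state, and O7-C5 has covered 36% of the way to its product bond order. For the pair, the two forming bonds have made 31% of their change in bond order on average. Regarding the position along the path, the blind forecast that the transition state would be central does not hold: the transition state is early.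

The orbital side, for my own bookkeeping: the gap from the HOMO of partner A to the LUMO of partner B at B3LYP-D3(BJ)/def2-SVP, 4.7 eV, is smaller than the gap from the HOMO of partner B to the LUMO of partner A at B3LYP-D3(BJ)/def2-SVP, 5.6 eV. Charge flow between the molecules is worth noting too: partner A has given up 0.03 e of charge at the transition state.

Last, the energies. The convention: what follows is electronic energy at ωB97M-V/def2-TZVP on geometries from B3LYP-D3(BJ)/def2-SVP in the gas phase wherever nothing else is named, with each barrier counted from the complex of the two partners. Ring closure comes with a reaction energy of -37.0 kcal/mol in electronic energy between the minima at the two ends of the path at ωB97M-V/def2-TZVP//B3LYP-D3(BJ)/def2-SVP in the gas phase. The climb to the saddle point is a barrier in electronic energy above the complex of the two partners at ωB97M-V/def2-TZVP//B3LYP-D3(BJ)/def2-SVP in the gas phase that comes to 18.3 kcal/mol. On that height, the blind forecast of 14.0 kcal/mol for the barrier in electronic energy above the complex of the two partners at ωB97M-V/def2-TZVP//B3LYP-D3(BJ)/def2-SVP in the gas phase came out 4.3 kcal/mol too low.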